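`O[C:7](O)=[O:2].O[CH2:9][CH2:6][OH:3]`

Look at the ring of six atoms at the saddle point: C9, C7, O2, H3, O3 and C6. Where do those atoms come from? C7 and O2 are the carbon and the doubly bonded oxygen of `[O:2]=[C:7](O)O`. C9, C6, O3 and H3 belong to `O[CH2:9][CH2:6][OH:3]`, where C6 carries the hydroxyl group made of O3 and H3, and C9 carries the other hydroxyl group.

What has to happen around that ring? C9-C7 forms and H3-O2 forms. C9-C6 breaks and O3-H3 breaks. C6-O3 rises to a double bond, and C7-O2 drops to a single bond. So C6 and O3 end as `C=O`, while C9, with its hydroxyl group, is now bonded to C7 in `O[CH2:9][C:7](O)(O)[OH:2]`, where C7 bears three hydroxyl groups.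

Where do the structures come from? The saddle point and the minima on both sides were optimised at B3LYP-D3(BJ)/def2-SVP in the gas phase, and every other level is a single point on those geometries. How high is the saddle point above the separated molecules? And how far does that number differ from level to level? The level is B3LYP-D3(BJ)/def2-SVP in the gas phase and the energies are given in electronic energy, unless something else is named; a barrier is counted from the separated molecules.

Begin with the shifts. What does the calculation say of the dispersion term? At B3LYP-D3(BJ)/def2-SVP, in electronic energy, the D3(BJ) dispersion term lowers the barrier, counted from the separated molecules, by 6.5 kcal/mol. Now the next level. In the calculation, going from B3LYP-D3(BJ)/def2-SVP to M06-2X/def2-TZVP//B3LYP-D3(BJ)/def2-SVP, in electronic energy in the gas phase, raises the barrier, counted from the separated molecules, by 10.2 kcal/mol. And the remaining level? In the computed energies, going from B3LYP-D3(BJ)/def2-SVP to ωB97M-V/def2-TZVP//B3LYP-D3(BJ)/def2-SVP, in electronic energy in the gas phase, raises the barrier, counted from the separated molecules, by 11.9 kcal/mol.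

And the barriers themselves? The calculation finds that the barrier in electronic energy above the separated molecules in the gas phase, always with the saddle point and the minima on both sides as optimised at B3LYP-D3(BJ)/def2-SVP, comes to 69.7 kcal/mol at B3LYP-D3(BJ)/def2-SVP, 76.3 kcal/mol at B3LYP/def2-SVP, 80.0 kcal/mol at M06-2X/def2-TZVP and 81.6 kcal/mol at ωB97M-V/def2-TZVP.

Now you can turn to the two ends of the step. What lies between the molecules on the left of the arrow and those on the right? The geometry's own level yields a 23.1 kcal/mol reaction energy in electronic energy between the separate, relaxed molecules of the two sides at B3LYP-D3(BJ)/def2-SVP in the gas phase. Beside it stands a 24.1 kcal/mol reaction energy in electronic energy between the separate, relaxed molecules of the two sides at B3LYP/def2-SVP//B3LYP-D3(BJ)/def2-SVP in the gas phase. Then come a 23.1 kcal/mol reaction energy in electronic energy between the separate, relaxed molecules of the two sides at M06-2X/def2-TZVP//B3LYP-D3(BJ)/def2-SVP in the gas phase and a 22.9 kcal/mol reaction energy in electronic energy between the separate, relaxed molecules of the two sides at ωB97M-V/def2-TZVP//B3LYP-D3(BJ)/def2-SVP in the gas phase.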